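Seeing the two structures, a forecaster would think first of the ends that have to meet. The drawing is this: `CC(C)/[CH:5]=[S+:2]/[O-:9].C[C:6](c1ncco1)=[CH2:8]>>CC(C)[C@@H:5]1[S:2][O:9][CH2:8][C@:6]1(C)c1ncco1`.

As drawn, from left to right, this step is a 1,3-dipolar cycloaddition of a sulfine (a thiocarbonyl oxide) to an alkene.

Partner A is `CC(C)/[CH:5]=[S+:2]/[O-:9]`, which bears S2, C5 and O9, and partner B is `[CH2:8]=[C:6](C)c1ncco1`, which bears C6 and C8. In partner A, S2 stands between C5 and O9, and C5 carries an isopropyl group. In partner B, C6 carries a methyl group and an oxazole ring, and C8 is a methylene end. As drawn, two bonds form, C5-C6 and O9-C8, and a ring of five atoms closes that holds S2, C5, C6, C8 and O9.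

How long should the two new contacts be at the transition state? The forecaster reasoned that the oxygen end would reach the unsubstituted C8 easily. It reasoned that the groups on C6 and C5 would hold back the carbon-carbon contact. The forecaster concluded that O9-C8 would be the more advanced contact and that C5-C6 would stay the longer one.

How high should the barrier be? The forecaster argued that the oxazole ring would ease the climb somewhat by conjugating with the character developing at C6. It also reasoned that the oxygen end would be a strong nucleophilic terminus. Against that, the forecaster expected the two groups on C6 and the branched group on C5 to add cost at the forming C5-C6 contact. The forecaster concluded with one figure for the climb from the preformed complex.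

What should the saddle point look like? The forecaster pictured one bond advanced and the other beginning, with both pi systems partly intact. It concluded that the transition state would be central.

Now the calculation, and the geometry comes before any energy. The saddle point has a single imaginary frequency of 443i cm-1. Along the carbon-carbon axis the optimised structure has C5-C6 at 2.38 Å at the transition state.

The forecast of 2.50 Å for C5-C6 is 0.12 Å longer than the calculated value and counts as a hit.

On the oxygen side the same structure has O9-C8 at 1.93 Å.

The forecast of 2.05 Å for O9-C8 is 0.12 Å longer than the calculated value and counts as a hit.

Once the ring has closed, the calculation has C5-C6 at 1.58 Å at the product end of the path and O9-C8 at 1.42 Å.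

Which pair of frontier orbitals faces the narrower gap? The gap from the HOMO of partner B to the LUMO of partner A at B3LYP-D3(BJ)/def2-SVP, 4.4 eV, is smaller than the gap from the HOMO of partner A to the LUMO of partner B at B3LYP-D3(BJ)/def2-SVP, 5.5 eV.

What does reaching the saddle point cost? For the energies, the level is M06-2X/def2-TZVP//B3LYP-D3(BJ)/def2-SVP in the gas phase and the energies are given in electronic energy, unless something else is named; a barrier is counted from the complex of the two partners. The electronic distortion energy of partner B at B3LYP-D3(BJ)/def2-SVP in the gas phase, 10.1 kcal/mol, is smaller than that of partner A, 13.8 kcal/mol. Against that cost stands an electronic interaction energy of -17.4 kcal/mol between the two distorted partners at the transition state at B3LYP-D3(BJ)/def2-SVP in the gas phase. The climb to the saddle point comes out as a 23.9 kcal/mol barrier in electronic energy above the complex of the two partners at M06-2X/def2-TZVP//B3LYP-D3(BJ)/def2-SVP in the gas phase.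

The blind forecast of 14.5 kcal/mol for the barrier in electronic energy above the complex of the two partners at M06-2X/def2-TZVP//B3LYP-D3(BJ)/def2-SVP in the gas phase lies 9.4 kcal/mol under the calculated value.

For the step as a whole, the calculation has a reaction energy in electronic energy between the minima at the two ends of the path at M06-2X/def2-TZVP//B3LYP-D3(BJ)/def2-SVP in the gas phase that comes to -22.2 kcal/mol.

The last question concerns the look of the saddle point. By bond order is meant the Wiberg bond order in the IAO basis, by charge the IAO charge, at B3LYP-D3(BJ)/def2-SVP. Along the path the bonds change in one stage. How far have the bonds come there? The two new bonds stand at a bond order of 0.30 for C5-C6 at the transition state and a bond order of 0.46 for O9-C8. The bonds of the two partners stand at a bond order of 1.34 for C5-S2, a bond order of 1.38 for C6-C8 and a bond order of 1.08 for S2-O9. C5-C6 has made 31% of its change in bond order, and O9-C8 has made 47% of its change in bond order. The two forming bonds have made 39% of their change in bond order on average. The optimised structure has a synchronicity of 0.80 at the transition state. The blind forecast that the transition state would be central does not hold: the saddle point is early.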